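Which bonds differ between the two sides of this step, and what does each side consist of? On the reactant side of `Clc1ccccc1C1([S@@H+:2][SiH2-:1])CC1>>Clc1ccccc1C1([S:2][SiH3:1])CC1`, the sulfur S2 carries three partners: the silicon Si1, the hydrogen H2 and a carbon of a cyclopropane ring. That ring carbon also bears a phenyl ring, which has a chlorine on the position next to its point of attachment. The silicon Si1 carries two further hydrogens. As drawn, from left to right, this step is a shift of a hydrogen from sulfur to silicon in the Lewis adduct of a silylene with a single thiol molecule, the second half of the insertion into the S-H bond, computed in the gas phase. The reactant `[SiH2-:1][SH+:2]C1(c2ccccc2Cl)CC1` is a single overall neutral molecule with a positive formal charge on S2 and a negative formal charge on Si1. The product `[SiH3:1][S:2]C1(c2ccccc2Cl)CC1` is a silyl sulfide, drawn with no formal charges. In it, S2 has two bonds, one to Si1 and one to the ring carbon, while Si1 has four bonds, one to S2 and three to hydrogens, the former H2 among them. The new bond on the product side is Si1-H2, and the bond that is gone is S2-H2. Each reaction energy is taken between the reactant and the product, each at its lowest located minimum; both levels are run on one set of geometries, from B3LYP-D3(BJ)/def2-SVP; the comparison is of electronic energies in the gas phase. This step's reaction energy is -42.3 kcal/mol at B3LYP-D3(BJ)/def2-SVP and -44.0 kcal/mol at ωB97M-V/def2-TZVP; the shift is -1.7 kcal/mol. For this class (141 counted steps), shifts run from -2.5 kcal/mol to -0.9 kcal/mol in eight cases of ten, with a median of -1.7 kcal/mol; this step, one of those counted, lies inside that span. On a further step of the class, take 1.7 kcal/mol off the value at B3LYP-D3(BJ)/def2-SVP, and the result estimates that step's reaction energy at ωB97M-V/def2-TZVP, give or take 0.8 kcal/mol (how far that span reaches from its median); the margin is on the shift between the two levels alone, not on how accurate either level is. Worked on this step, -42.3 kcal/mol less 1.7 kcal/mol makes -44.0 kcal/mol: the value at ωB97M-V/def2-TZVP, to the tenth; without the median shift the two values lie 1.7 kcal/mol apart.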